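Which bonds change in the step `CC[CH:6]=[N+:5]=[N-:4].CCN(C)[C:8]#[N:1]>>CCN(C)[C:8]1=[N:1][N:4]=[N:5][C@@H:6]1CC`, and how high is its barrier?

In the diazo compound `CC[CH:6]=[N+:5]=[N-:4]`, the carbon C6 bears an ethyl group and one hydrogen. C6 is double-bonded to N5, which carries the formal positive charge, and N5 is double-bonded to the terminal N4, which carries the formal negative charge. In the partner `CCN(C)[C:8]#[N:1]`, the cyano carbon C8 bears an amino nitrogen, and that nitrogen carries an ethyl group and a methyl group. The other end of the cyano group is N1, which is triple-bonded to C8 and bears no substituent. Neither reactant contains a ring.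

As drawn, from left to right, this step is a 1,3-dipolar cycloaddition of a diazo compound to a nitrile.

The three-atom chain C6, N5, N4 reacts through its two ends, and the two-atom unit C8, N1 reacts through both of its atoms. Two bonds form: C6-C8 joins the two carbons, and N4-N1 joins the two nitrogens. At the saddle point the reacting atoms form a ring of five atoms. As drawn, no bond breaks. C6-N5 drops to a single bond, and C8-N1 drops to a double bond. N5-N4 is drawn double on both sides of the arrow.

The product `CC[C@H:6]1[N:5]=[N:4][N:1]=[C:8]1N(C)CC` contains a new five-membered ring, which runs C6, C8, N1, N4, N5 and carries no formal charges. In it, C8 bears the amino group, and C6 bears the ethyl group and its hydrogen. C6 is now a stereocentre, drawn in one configuration.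

Barriers from the separated molecules, in electronic energy, in the gas phase, on geometries optimised at B3LYP-D3(BJ)/def2-SVP. From B3LYP-D3(BJ)/def2-SVP to B3LYP-D3(BJ)/def2-TZVP this step's barrier goes from 15.8 kcal/mol to 18.5 kcal/mol: by +2.7 kcal/mol. For that change the class's median is +3.2 kcal/mol over 47 steps computed alike; eight of ten lie between +2.3 kcal/mol and +7.0 kcal/mol; this step lies inside that span. The barrier at B3LYP-D3(BJ)/def2-SVP with the class's median added came within 3.8 kcal/mol of the barrier at B3LYP-D3(BJ)/def2-TZVP in eight of ten or more of these steps: allow for as much on a next step of the class. On this step itself 15.8 kcal/mol with the median added gives 19.0 kcal/mol, 0.5 kcal/mol from the 18.5 kcal/mol at B3LYP-D3(BJ)/def2-TZVP: within that allowance; with nothing added the two barriers lie 2.7 kcal/mol apart; this step is itself among the 47 steps counted.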